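What does it cost to close the ring in this reaction?

`c1cc(NC(=S)Nc2snc(n2)SC[CH:1]=[CH2:2])ccc1Cl.C1CCCC(C1)[C:3]#[N+:7][O-:8]>>c1(ccc(cc1)NC(Nc1nc(SC[C@@H:1]2[O:8][N:7]=[C:3]([CH2:2]2)C2CCCCC2)ns1)=S)Cl`

As drawn, the step is a cycloaddition of a nitrile oxide to a terminal alkene.

Which atoms change their bonding partners? In the substrate, C1 and C2 share the double bond. C2 is a methylene at the tip of the side chain, and C1 bears the methylene that links through sulfur to the heterocycle. In the cyclohexyl nitrile oxide, C3 bears the cyclohexyl ring and is triply bonded to N7, which carries O8. In the drawn product, C2 is bonded to C3 and C1 is bonded to O8. C2-C3 and C1-O8 are the new bonds. C2-C1 is drawn double in the reactant and single in the product, while C3-N7 is drawn triple in the reactant and double in the product. The product carries a five-membered ring holding one oxygen and one nitrogen.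

How long are the new bonds at the saddle point? The optimised structure has 2.16 Å for C2-C3 and 2.28 Å for C1-O8 at the saddle point. Against these stand C2-C3 at 1.50 Å in the path's last minimum and C1-O8 at 1.45 Å at the end of the path.

Next to distances stand bond orders, and GFN2-xTB yielded both the charges and the Wiberg bond orders. How much bonding do the new contacts carry at the transition state? They show a bond order of 0.28 for C2-C3 at the transition state and a bond order of 0.19 for C1-O8.

And what of the bonds present in the reactants? They appear with a bond order of 1.68 for C2-C1 at the saddle, a bond order of 2.10 for C3-N7 and a bond order of 1.35 for N7-O8.

Does charge move between the two molecules? The substrate has given up electron density at the transition state, and the cyclohexyl nitrile oxide has taken up electron density at the transition state.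

Now the opening question: how high is the step?

Structures and energies come from a neural network potential named OrbMol v2. The potential approximates ωB97M-V/def2-TZVPD. A small network taught on related steps at the potential's target DFT level corrected geometries and energies alike. Throughout, barriers are counted from the separate molecules, as gas-phase electronic energy. The calculation yields a barrier of 7.9 kcal/mol. A single initial conformer lies behind the barrier.

And what of the two sides of the reaction? For the whole step the computation finds an energy of reaction of -52.6 kcal/mol between the separate, relaxed molecules of the two sides. The drawing leaves out a hydrogen bond from a hydrogen on nitrogen of the substrate to O8, present at the start.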